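What can be read off the drawing before any number is asked for? The reactant `C[CH2:9][N:6]1[CH2:1][C@H]1CO` is a three-membered ring of one nitrogen and two carbons. N6 carries an ethyl group, whose methylene carbon is C9, with a methyl group on its other side. One ring carbon is C1, an unsubstituted methylene. The other ring carbon bears a hydroxymethyl group and takes no part in the listed changes. With labels the step is `C[CH2:9][N:6]1[C@H](CO)[CH2:1]1>>C[CH-:9][N+:6]1=[CH:1][C@H]1CO.[H][H]`. C9-H9 breaks, C1-H1 breaks, and H9-H1 forms, so dihydrogen `[H][H]` leaves. What stays is `C[CH-:9][N+:6]1=[CH:1][C@H]1CO`, drawn with a negative formal charge on C9, a positive one on N6 and a double bond from N6 to C1 inside the ring. The reacting atoms C9, H9, H1, C1 and N6 close a ring of five at the transition state.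

What would one expect from that alone? The forecaster reasoned that the neighbouring groups would give the developing charges scant support. It reasoned that the methyl group on C9 should make the carbanion somewhat poorer, and that a double bond inside the small ring should cost energy. The forecaster concluded that the product would lie high and that the transition state should therefore come late on the path, behind a barrier expected to be out of thermal reach. On the sequence, the forecaster pictured H1 departing from C1 like a hydride, and it thought this hydride would then pull H9 off C9 as a proton. The forecaster inferred that the bond from C9 to H9 would change before the bond between the two hydrogens. It expected one continuous stage through one saddle point.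

What has to be fixed before an energy means anything? The convention: what follows is electronic energy at B3LYP-D3(BJ)/def2-SVP in the gas phase wherever nothing else is named, with each barrier counted from the minimum at the reactant end of the path. And for the bonds, the bond orders are of Wiberg's kind, in the IAO basis and the charges are IAO charges.

Where do the two hydrogens stand near the start of the stretch, and what has already been paid? The calculation gives that 2% into the stretch of the path in which the bonds change, the electronic energy at B3LYP-D3(BJ)/def2-SVP in the gas phase stands at 32.5 kcal/mol above the minimum at the reactant end of the path; H9-H1 is 1.64 Å long (bond order 0.04), C9-H9 is 1.38 Å long (0.86), C1-H1 is 1.14 Å long (0.90).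

How high is the top? The calculation gives an 84.0 kcal/mol barrier in electronic energy above the minimum at the reactant end of the path at B3LYP-D3(BJ)/def2-SVP in the gas phase. On the same geometries it also gives a 92.3 kcal/mol barrier in electronic energy above the minimum at the reactant end of the path at ωB97M-V/def2-TZVP//B3LYP-D3(BJ)/def2-SVP in the gas phase. On the height, the blind forecast of 100.0 kcal/mol for the barrier in electronic energy above the minimum at the reactant end of the path at B3LYP-D3(BJ)/def2-SVP in the gas phase came out 16.0 kcal/mol too high.

Where on the stretch is that top? The calculation finds that the transition state lies at 54% of the stretch of the path in which the bonds change. On its position, the blind forecast that the transition state would be late holds: judged by how far the bond changes have come, the transition state is late.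

What remains of the two bonds to carbon beyond the top, and how close have H9 and H1 come? The calculation gives that 73% into the stretch of the path in which the bonds change, the electronic energy at B3LYP-D3(BJ)/def2-SVP in the gas phase stands at 82.6 kcal/mol above the minimum at the reactant end of the path; H9-H1 is 0.82 Å long (bond order 0.84), C9-H9 is 2.23 Å long (0.10), C1-H1 is 1.90 Å long (0.15). Here, as near the start, C9-H9 is longer than C1-H1, so the forecaster's picture of H1 departing first does not hold.

Does anything interrupt the path between its ends? On its shape, the blind forecast that the path would run in one stage holds: the path has a single stage.

Which bond goes when? The calculation finds that C9-H9 reaches half of its change at 32% of the stretch of the path in which the bonds change, and that H9-H1 reaches half of its change at 37% of that stretch. On the sequence, the blind forecast that C9-H9 would change before H9-H1 along the path stays open: the calculation does not settle it.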